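In the step `[CH:6]#[N+:4][NH-:8].COc1ccc(S(=O)(=O)[C:5]#[N:7])cc1>>COc1ccc(S(=O)(=O)[c:5]2[nH:8][n:4][cH:6][n:7]2)cc1`, in which partner A is `[CH:6]#[N+:4][NH-:8]`, which bears N4, C6 and N8, and partner B is `COc1ccc(S(=O)(=O)[C:5]#[N:7])cc1`, which bears C5 and N7, which bonds change, how far have they come at the transition state, and where do the barrier and the end of the step lie?

The frontier orbitals open the answer. Partner A has the HOMO of partner A at -6.5 eV at B3LYP-D3(BJ)/def2-SVP and the LUMO of partner A at -0.7 eV at B3LYP-D3(BJ)/def2-SVP. Partner B has the HOMO of partner B at -7.3 eV at B3LYP-D3(BJ)/def2-SVP and the LUMO of partner B at -1.9 eV at B3LYP-D3(BJ)/def2-SVP. Which pairing of a filled with an empty orbital lies closer? The gap from the HOMO of partner B to the LUMO of partner A at B3LYP-D3(BJ)/def2-SVP, 6.6 eV, is larger than the gap from the HOMO of partner A to the LUMO of partner B at B3LYP-D3(BJ)/def2-SVP, 4.6 eV.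

As drawn, from left to right, this step is a 1,3-dipolar cycloaddition of a nitrile imine to a nitrile.

The drawing shows what has to happen. C6 carries a hydrogen atom and is triply bonded to N4, which is joined to N8. N4 bears a formal positive charge, and N8 bears a hydrogen atom and a formal negative charge. C5 is triply bonded to N7 and carries the sulfonyl group with its methoxyphenyl ring. Two bonds have to form, C6-N7 and N8-C5, and a ring of five atoms closes. In the product, N4 stands in that ring between N8 and C6.

Does the path pass through any intermediate? The path runs in one stage. How long are the new bonds at the saddle point? The optimised structure has 2.40 Å for C6-N7 and 2.08 Å for N8-C5 at the transition state. The closed ring has C6-N7 at 1.36 Å at the product end of the path and N8-C5 at 1.35 Å.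

How far has the bonding changed? Here, by bond order is meant the Wiberg bond order in the IAO basis, by charge the IAO charge, at B3LYP-D3(BJ)/def2-SVP. The two new bonds stand at C6-N7 with a bond order of 0.20 at the transition state and N8-C5 with a bond order of 0.30. The bonds already present in the partners stand at N4-N8 with a bond order of 1.40, C6-N4 with a bond order of 2.25 and N7-C5 with a bond order of 2.62. The two forming bonds have made 19% of their change in bond order on average. The saddle point carries a synchronicity of 0.78 at the transition state. Where does it lie between reactant and product? This is an early transition state.

Which partner gives electrons? Partner A has given up 0.18 e of charge at the transition state, and partner B has taken up 0.18 e of charge at the transition state.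

What does it cost to bend each partner into shape? Energies are given in electronic energy at ωB97M-V/def2-TZVP//B3LYP-D3(BJ)/def2-SVP in the gas phase, unless something else is named, and a barrier is counted from the complex of the two partners. For the bending itself, the electronic distortion energy of partner B at B3LYP-D3(BJ)/def2-SVP in the gas phase, 5.4 kcal/mol, is smaller than that of partner A, 12.8 kcal/mol. Set against this stands an electronic interaction energy of -19.2 kcal/mol between the two distorted partners at the transition state at B3LYP-D3(BJ)/def2-SVP in the gas phase.

How high is the barrier? The calculation gives a barrier of 8.6 kcal/mol in electronic energy above the complex of the two partners at ωB97M-V/def2-TZVP//B3LYP-D3(BJ)/def2-SVP in the gas phase. Where does the step end? It closes with a reaction energy in electronic energy between the minima at the two ends of the path at ωB97M-V/def2-TZVP//B3LYP-D3(BJ)/def2-SVP in the gas phase that comes to -87.6 kcal/mol.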